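The forecaster had the drawn structures of both sides, the list of bonds that change, and the name of the method and the medium. It had no geometry of the saddle point, no energy and no bond order. What follows takes the same starting point and then asks the calculation, one question at a time.

What is there to see? The whole step is `C[C:8](=O)[OH:9].[H]/N=[CH:4]/[NH2:5]>>C[C:8](=O)[NH2:5].[H]/N=[CH:4]/[OH:9]`. To name the two molecules, partner A is `C[C:8](=O)[OH:9]`, which bears C8 and O9, and partner B is `[H]/N=[CH:4]/[NH2:5]`, which bears C4 and N5. C8 is the carboxyl carbon, bonded to a methyl group, to a doubly bonded oxygen and to the hydroxyl oxygen O9. C4 stands between an imine nitrogen and the amino nitrogen N5. Two bonds form, namely C8-N5 and O9-C4. Two bonds break, namely C8-O9 and N5-C4. The hydroxyl group and the amino group swap their carbons, and the reacting atoms C8, O9, C4 and N5 make a ring of four atoms at the transition state.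

What did the forecaster make of this? The forecaster pictured a square-like array of two carbons and two heteroatoms, and it thought that no proton would be passed around to ease the exchange. It reasoned that both trigonal carbons would have to turn roughly tetrahedral in the same moment. It expected the double bonds to oxygen and to nitrogen to be disturbed, and it expected the lone pairs of the heteroatoms to point awkwardly inside the small ring. The forecaster thought that the methyl group would do almost nothing for C8. It reasoned that the imine nitrogen could feed some electron density toward C4, and it thought that this should keep the cost from going higher still. On the energy balance, the forecaster judged that the two sides should lie close to each other. It argued that the bond changes would be nearly symmetric, so it expected a transition state midway between the two sides. It expected both forming bonds to be clearly stretched there, and it guessed that the one to nitrogen would be the more stretched of the two. For an uncatalysed exchange of this kind it expected a costly climb.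

How long is the new bond to nitrogen at the saddle point? The optimised structure has a C8-N5 distance of 1.55 Å at the transition state. The forecast of 1.92 Å for C8-N5 is 0.37 Å longer than the calculated value.

And the new bond to oxygen? In the same structure one finds an O9-C4 distance of 1.71 Å. On this second length, the forecast of 1.88 Å for O9-C4 is 0.17 Å longer than the calculated value. The guess that the new bond to nitrogen would be the more stretched of the two does not hold: it is the shorter one.

What of the two bonds that break? The geometry shows a C8-O9 distance of 2.03 Å and an N5-C4 distance of 1.54 Å.

How far has each bond come? A word on the measures is needed here: charges are IAO charges and bond orders are Wiberg bond orders in the IAO basis, at B3LYP-D3(BJ)/def2-SVP. By these measures C8-N5 stands at 59% of its change in bond order at the transition state, and O9-C4 stands at 43% of its change in bond order. For the breaking pair, C8-O9 stands at 79% of its change in bond order, and N5-C4 stands at 38% of its change in bond order. Over the whole ring, the four forming and breaking bonds have made 55% of their change in bond order on average. Concerning the place of the saddle point between the two sides, the blind forecast that the transition state would be central holds: this is a central transition state.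

What does it cost to bring the two molecules into this shape? The convention for energies comes in at this point: unless something else is named, an energy here is an electronic energy at M06-2X/def2-TZVP on geometries from B3LYP-D3(BJ)/def2-SVP in the gas phase, and a barrier is counted from the separated molecules. Bending the acid takes 76.1 kcal/mol of electronic energy to distort partner A into its transition-state shape at B3LYP-D3(BJ)/def2-SVP in the gas phase. The amidine needs 28.2 kcal/mol of electronic energy to distort partner B into its transition-state shape at B3LYP-D3(BJ)/def2-SVP in the gas phase. Against these stands an electronic interaction energy of -46.7 kcal/mol between the two distorted partners at the transition state at B3LYP-D3(BJ)/def2-SVP in the gas phase.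

How do the two sides compare in energy? The calculation finds a 1.2 kcal/mol reaction energy in electronic energy between the separate, relaxed molecules of the two sides at M06-2X/def2-TZVP//B3LYP-D3(BJ)/def2-SVP in the gas phase.

How high is the climb? Two of the methods come ahead of the reference value. One yields a barrier of 57.5 kcal/mol in electronic energy above the separated molecules at B3LYP-D3(BJ)/def2-SVP in the gas phase. Another yields a barrier of 60.0 kcal/mol in electronic energy above the separated molecules at ωB97M-V/def2-TZVP//B3LYP-D3(BJ)/def2-SVP in the gas phase. The reference method returns a barrier of 61.5 kcal/mol in electronic energy above the separated molecules at M06-2X/def2-TZVP//B3LYP-D3(BJ)/def2-SVP in the gas phase. The blind forecast of 46.0 kcal/mol for the barrier in electronic energy above the separated molecules at M06-2X/def2-TZVP//B3LYP-D3(BJ)/def2-SVP in the gas phase lies 15.5 kcal/mol under the calculated value.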